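In `COc1cc[n:2]cc1` the ring nitrogen N2 carries only its two ring neighbours, and a methoxy group stands on the ring carbon opposite to it. In `C[S+:3](C)[CH3:5]` the sulfur S3 bears three methyl groups and the formal positive charge, and C5 is the carbon of one of those methyl groups. The step as drawn is `COc1cc[n:2]cc1.C[S+:3](C)[CH3:5]>>COc1cc[n+:2]([CH3:5])cc1.C[S:3]C`. The step drawn here, read from left to right, is a bimolecular transfer of an alkyl group from an onium salt to an azine. N2-C5 forms and C5-S3 breaks. The formal positive charge stands on S3 on the left and on N2 on the right.

From these structures the forecaster reasoned that the methoxy oxygen would place extra electron density on N2. That extra density should raise the nucleophilicity of N2 and should lower the barrier. The forecaster pictured the methyl carbon C5 as open to backside attack by N2. The forecaster judged that the sulfur-carbon bond should be fairly weak and that the neutral sulfide should leave easily. The forecaster concluded that these features should set the height of the barrier. For the energy of the whole step, the forecaster argued that the same oxygen should stabilise the cationic product by sharing its charge. It reasoned that N2 should bind a methyl cation more strongly than the sulfide would. It argued that the surrounding medium would narrow that gap and leave it in place, and it expected the step to be exothermic.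

The height of the climb needs a convention. Unless something else is named, an energy here is an electronic energy at ωB97M-V/def2-TZVP on geometries from B3LYP-D3(BJ)/ma-def2-SVP (with p functions on hydrogen) in a conductor-like polarizable continuum model of acetonitrile, and a barrier is counted from the separated molecules; the geometries were optimised in that medium too. The calculation gives a 23.1 kcal/mol barrier in electronic energy above the separated molecules at ωB97M-V/def2-TZVP//B3LYP-D3(BJ)/ma-def2-SVP (with p functions on hydrogen) in a conductor-like polarizable continuum model of acetonitrile. The blind forecast of 22.0 kcal/mol for the barrier in electronic energy above the separated molecules at ωB97M-V/def2-TZVP//B3LYP-D3(BJ)/ma-def2-SVP (with p functions on hydrogen) in a conductor-like polarizable continuum model of acetonitrile lies 1.1 kcal/mol under the calculated value and counts as a hit.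

That value is one of several for the same saddle point. Zero-point energy enters next, and the barrier then stands as a 23.2 kcal/mol barrier in electronic energy with zero-point energy above the separated molecules at ωB97M-V/def2-TZVP//B3LYP-D3(BJ)/ma-def2-SVP (with p functions on hydrogen) in a conductor-like polarizable continuum model of acetonitrile. Going from electronic energy to electronic energy with zero-point energy at B3LYP-D3(BJ)/ma-def2-SVP (with p functions on hydrogen) in a conductor-like polarizable continuum model of acetonitrile moves the barrier, counted from the separated molecules, by 0.0 kcal/mol, which counts as about the same.

The enthalpy of activation is the difference in enthalpy between the transition state and the reactants, and it holds the zero-point energy and the thermal energy of each species. Enthalpy brings a 23.6 kcal/mol barrier in enthalpy above the separated molecules at ωB97M-V/def2-TZVP//B3LYP-D3(BJ)/ma-def2-SVP (with p functions on hydrogen) in a conductor-like polarizable continuum model of acetonitrile. Going from electronic energy to enthalpy at B3LYP-D3(BJ)/ma-def2-SVP (with p functions on hydrogen) in a conductor-like polarizable continuum model of acetonitrile moves the barrier, counted from the separated molecules, by 0.5 kcal/mol, which counts as about the same.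

Free energy is the next kind, and the harmonic treatment arrives at a 32.4 kcal/mol barrier in free energy (harmonic, 1 atm) above the separated molecules at ωB97M-V/def2-TZVP//B3LYP-D3(BJ)/ma-def2-SVP (with p functions on hydrogen) in a conductor-like polarizable continuum model of acetonitrile. Going from electronic energy to free energy (harmonic, 1 atm) at B3LYP-D3(BJ)/ma-def2-SVP (with p functions on hydrogen) in a conductor-like polarizable continuum model of acetonitrile raises the barrier, counted from the separated molecules, by 9.3 kcal/mol. The treatment of low modes after Grimme yields a 34.1 kcal/mol barrier in free energy (low modes after Grimme, 1 atm) above the separated molecules at ωB97M-V/def2-TZVP//B3LYP-D3(BJ)/ma-def2-SVP (with p functions on hydrogen) in a conductor-like polarizable continuum model of acetonitrile. The molar standard state brings a 30.5 kcal/mol barrier in free energy (harmonic, 1 M) above the separated molecules at ωB97M-V/def2-TZVP//B3LYP-D3(BJ)/ma-def2-SVP (with p functions on hydrogen) in a conductor-like polarizable continuum model of acetonitrile. Under that standard state, the low modes after Grimme bring a 32.3 kcal/mol barrier in free energy (low modes after Grimme, 1 M) above the separated molecules at ωB97M-V/def2-TZVP//B3LYP-D3(BJ)/ma-def2-SVP (with p functions on hydrogen) in a conductor-like polarizable continuum model of acetonitrile.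

The same geometries can also be taken through other levels. With the saddle point and the minima on both sides kept as optimised at B3LYP-D3(BJ)/ma-def2-SVP (with p functions on hydrogen), the barrier in electronic energy above the separated molecules in a conductor-like polarizable continuum model of acetonitrile comes to 16.2 kcal/mol at B3LYP-D3(BJ)/ma-def2-SVP (with p functions on hydrogen), 18.3 kcal/mol at B3LYP-D3(BJ)/def2-TZVP, 22.6 kcal/mol at M06-2X/def2-TZVP and 23.1 kcal/mol at ωB97M-V/def2-TZVP.

The path then reaches the products. It ends with a reaction energy of -11.0 kcal/mol in electronic energy between the minima at the two ends of the path at ωB97M-V/def2-TZVP//B3LYP-D3(BJ)/ma-def2-SVP (with p functions on hydrogen) in a conductor-like polarizable continuum model of acetonitrile. The geometry's own level yields a reaction energy of -16.0 kcal/mol in electronic energy between the minima at the two ends of the path at B3LYP-D3(BJ)/ma-def2-SVP (with p functions on hydrogen) in a conductor-like polarizable continuum model of acetonitrile. The separate molecules show a reaction energy of -10.7 kcal/mol in electronic energy between the separate, relaxed molecules of the two sides at ωB97M-V/def2-TZVP//B3LYP-D3(BJ)/ma-def2-SVP (with p functions on hydrogen) in a conductor-like polarizable continuum model of acetonitrile. The blind forecast of -14.0 kcal/mol for the reaction energy in electronic energy between the separate, relaxed molecules of the two sides at ωB97M-V/def2-TZVP//B3LYP-D3(BJ)/ma-def2-SVP (with p functions on hydrogen) in a conductor-like polarizable continuum model of acetonitrile lies 3.3 kcal/mol under the calculated value.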